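`COC[C:3]([CH:4]=[CH2:9])=[N+:6]=[N-:5]`

Let me start with what is drawn. C3 carries the diazo group, and it also carries a methoxymethyl group and a vinyl group. C4 is the inner carbon of that vinyl group and C9 is its methylene end. N6 sits on C3 and N5 is the terminal nitrogen. Here is the reaction: `COC[C:3]([CH:4]=[CH2:9])=[N+:6]=[N-:5]>>COC[C:3]1=[CH:4][CH2:9][N:5]=[N:6]1`. I read the bonds now. C9-N5 forms. C9-C4 and C3-N6 drop to single bonds, and C4-C3 rises to a double bond. The product ring has five atoms, and C9 is its saturated carbon. The step drawn here, read from left to right, is a 1,5-electrocyclisation of a vinyldiazo compound to a 3H-pyrazole.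

How high is the climb? The forecaster pictured N5 swinging over to C9 through an easy bend of the diazo axis. The forecaster judged the methoxymethyl group a spectator. The barrier should then be that of the parent closure, with a small extra cost for the early loss of diazo conjugation. The forecaster argued that the diazo group was a high-energy function. A nitrogen-nitrogen double bond in the ring and a new carbon-nitrogen bond would replace it, and the forecaster expected a strongly favourable step.

Now I commit to numbers. Energies are given in electronic energy at ωB97M-V/def2-TZVP//B3LYP-D3(BJ)/def2-SVP in the gas phase, unless something else is named, and a barrier is counted from the reactant at its lowest located minimum. The closure costs a 25.4 kcal/mol barrier in electronic energy above the reactant at its lowest located minimum at ωB97M-V/def2-TZVP//B3LYP-D3(BJ)/def2-SVP in the gas phase. The blind forecast of 16.0 kcal/mol for the barrier in electronic energy above the reactant at its lowest located minimum at ωB97M-V/def2-TZVP//B3LYP-D3(BJ)/def2-SVP in the gas phase was 9.4 kcal/mol too low.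

Next I keep the geometries and swap the level. Side by side, on the geometries optimised at B3LYP-D3(BJ)/def2-SVP, the saddle point's and those of the minima on both sides, the barrier in electronic energy above the reactant at its lowest located minimum in the gas phase comes to 25.8 kcal/mol at B3LYP-D3(BJ)/def2-SVP, 27.8 kcal/mol at M06-2X/6-311+G(d,p), 25.7 kcal/mol at PBE0-D3(BJ)/def2-SVP, 27.5 kcal/mol at ωB97X-D/def2-SVP and 25.4 kcal/mol at ωB97M-V/def2-TZVP. I take the shifts one at a time. Set against B3LYP-D3(BJ)/def2-SVP, M06-2X/6-311+G(d,p)//B3LYP-D3(BJ)/def2-SVP raises the barrier, counted from the reactant at its lowest located minimum, by 2.0 kcal/mol, both in electronic energy in the gas phase. Next, set against B3LYP-D3(BJ)/def2-SVP, PBE0-D3(BJ)/def2-SVP//B3LYP-D3(BJ)/def2-SVP moves the barrier, counted from the reactant at its lowest located minimum, by 0.1 kcal/mol, which counts as about the same, both in electronic energy in the gas phase. Last, set against B3LYP-D3(BJ)/def2-SVP, ωB97X-D/def2-SVP//B3LYP-D3(BJ)/def2-SVP raises the barrier, counted from the reactant at its lowest located minimum, by 1.7 kcal/mol, both in electronic energy in the gas phase.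

Where does the step lead? The path ends with a -13.2 kcal/mol reaction energy in electronic energy between the minima at the two ends of the path at ωB97M-V/def2-TZVP//B3LYP-D3(BJ)/def2-SVP in the gas phase. The optimising level gives a -5.9 kcal/mol reaction energy in electronic energy between the minima at the two ends of the path at B3LYP-D3(BJ)/def2-SVP in the gas phase. The separate molecules show a -14.7 kcal/mol reaction energy in electronic energy between the separate, relaxed molecules of the two sides at ωB97M-V/def2-TZVP//B3LYP-D3(BJ)/def2-SVP in the gas phase. The blind forecast of -27.0 kcal/mol for the reaction energy in electronic energy between the separate, relaxed molecules of the two sides at ωB97M-V/def2-TZVP//B3LYP-D3(BJ)/def2-SVP in the gas phase was 12.3 kcal/mol too low.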